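`Fc1cccc([C:5]#[N+:1][O-:2])c1.FC(F)(F)[C:4]#[CH:3]>>Fc1cccc(-[c:5]2[n:1][o:2][cH:3][c:4]2C(F)(F)F)c1`

`Fc1cccc([C:5]#[N+:1][O-:2])c1.COC[C:4]#[CH:3]>>COC[c:4]1[c:5](-c2cccc(F)c2)[n:1][o:2][cH:3]1`

Taken from left to right as drawn, each of the two reactions is a 1,3-dipolar cycloaddition of a nitrile oxide to an alkyne.

The single change between the two reactions is the group on C4: a trifluoromethyl group in the trifluoromethyl member, a methoxymethyl group in the methoxymethyl member. On the left-hand side of each reaction stand two molecules. One is the nitrile oxide, the same in both members, in which C5 carries a fluorophenyl ring, with the fluorine meta to C5, and is triply bonded to N1, and N1 is bonded to O2. The other is a terminal alkyne, with the hydrogen on C3 and the varied group on C4. On the right-hand side stands one molecule, built on a five-membered ring of C5, N1, O2, C3 and C4. Two new bonds exist there, C5-C4 and O2-C3. C5-N1, a triple bond on the left-hand side, is drawn as a double bond on the right-hand side, and so is C4-C3. The formal charges on N1 and O2 are gone from the right-hand side. On both sides the varied group sits directly on C4, an atom whose bonds change. In the trifluoromethyl member, the carbon bearing the three fluorines is bonded to C4. In the methoxymethyl member, a methylene carbon is bonded to C4, and the ether oxygen stands two bonds from C4. In the ring, C4 is bonded to C3 and C5, so the group stands next to both of these atoms.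

A reaction energy is, for both members, the difference between the separate, relaxed molecules of the two sides, left-hand side subtracted from right-hand side; what is compared throughout is the reaction energy at B3LYP-D3(BJ)/def2-SVP in the gas phase; two reaction energies within 1.0 kcal/mol of each other are too close to call; otherwise the more negative one is named as the lower; the same structures, optimised at B3LYP-D3(BJ)/def2-SVP, are used for both kinds of energy, and the harmonic frequencies come from that level; each free energy is that of ideal gases at 1 atm and 298.15 K; both reactions join two molecules into one; the entropy lost with the free motion of two molecules enters only the free energy, with a plus sign.

The reaction energies in electronic energy are -85.9 kcal/mol (the trifluoromethyl member) and -83.5 kcal/mol (the methoxymethyl member); the two differ by 2.4 kcal/mol, with the trifluoromethyl member the lower.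

In free energy, -67.6 kcal/mol is computed as the reaction energy of the trifluoromethyl member, -64.2 kcal/mol as that of the methoxymethyl member; the two differ by 3.4 kcal/mol, with the trifluoromethyl member the lower.

The difference, the methoxymethyl member's reaction energy less the trifluoromethyl member's, is what a formal exchange would cost or give: the methoxymethyl member's reaction forwards together with the trifluoromethyl member's backwards.

Between electronic energy and free energy the shifts in reaction energy are +18.3 kcal/mol for the trifluoromethyl member, +19.3 kcal/mol for the methoxymethyl member; the difference was +2.4 kcal/mol and becomes +3.4 kcal/mol: a change of 1.0 kcal/mol.

From 172 reactions of this class 245 pairs were formed and counted: by size, reaction energies shift by 17.8 kcal/mol in the median and differences change by 0.7 kcal/mol; eight in ten differences change by no more than 1.3 kcal/mol; ranking is possible in electronic energy for 156 pairs: in free energy the ranking comes out the same in 143, opposite in none, too close to call in 13; this pair is one of the pairs counted for the class.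

If a pair is a new one of this class, the difference in free energy can be put equal to the one in electronic energy, a rule that is off by 1.3 kcal/mol or less eight times out of ten; in 143 of the 156 ranked pairs the lower member stays the same; single reaction energies are shifted at least twice as much, 17.8 kcal/mol against 0.7 kcal/mol in the median; the 1.3 kcal/mol reflects how the differences scatter, not how accurate the harmonic treatment is.

Carried over unchanged, this pair's difference would be off by 1.0 kcal/mol, within the 1.3 kcal/mol allowed; the ranking is the same both times: the trifluoromethyl member lies lower in electronic energy and in free energy.

How often such an estimate holds was counted on some computed cases of the class; for further cases it may hold less often.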